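`CC[C:3](C)=[N+:8]=[N-:5].C[C:1]#[C:7]c1cccnc1`

Start with the ring of five reacting atoms at the saddle point, C3, N8, N5, C7 and C1, taken from the step `CC[C:3](C)=[N+:8]=[N-:5].C[C:1]#[C:7]c1cccnc1>>CC[C@@:3]1(C)[N:8]=[N:5][C:7](c2cccnc2)=[C:1]1C`.

As drawn, from left to right, this step is a 1,3-dipolar cycloaddition of a diazo compound to an alkyne.

What can you read off the drawing? On the left, C3 carries a methyl group and an ethyl group and is joined to the chain of N8 and N5. In the alkyne, C1 carries a methyl group and C7 carries a pyridine ring. Which bonds must form? Two of them: C3-C1 forms, and N5-C7 forms. What becomes of the old bonds? C3-N8 drops to a single bond. C1-C7, a triple bond in the alkyne, stands as a double bond in the product. There, C3 is a ring carbon with its methyl and ethyl groups still on it.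

Now you want energies. For these, the level is B3LYP-D3(BJ)/def2-SVP in the gas phase, the energies are given in electronic energy and a barrier is counted from the separated molecules, unless something else is named. The saddle point and the minima on both sides were optimised at B3LYP-D3(BJ)/def2-SVP, and each other level here is a single point on those geometries.

What is open? How far does the barrier differ when you change the level? How high is it at each level? And what of the reaction energy? We take the level that keeps the functional and changes the basis set, then the level with another functional and another basis set.

With the functional kept, going from B3LYP-D3(BJ)/def2-SVP to B3LYP-D3(BJ)/6-31G(d)//B3LYP-D3(BJ)/def2-SVP, in electronic energy in the gas phase, lowers the barrier, counted from the separated molecules, by 1.3 kcal/mol. With functional and basis set both changed, going from B3LYP-D3(BJ)/def2-SVP to PBE0-D3(BJ)/def2-TZVP//B3LYP-D3(BJ)/def2-SVP, in electronic energy in the gas phase, raises the barrier, counted from the separated molecules, by 1.5 kcal/mol.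

And the barriers themselves? For this saddle point, the barrier in electronic energy above the separated molecules in the gas phase, always with the saddle point and the minima on both sides as optimised at B3LYP-D3(BJ)/def2-SVP, comes to 10.4 kcal/mol at B3LYP-D3(BJ)/def2-SVP, 9.1 kcal/mol at B3LYP-D3(BJ)/6-31G(d) and 11.9 kcal/mol at PBE0-D3(BJ)/def2-TZVP.

What about the two ends of the path? The step comes out with a reaction energy that comes to -56.1 kcal/mol between the separate, relaxed molecules of the two sides, in electronic energy at B3LYP-D3(BJ)/def2-SVP in the gas phase. Beside it stands a reaction energy that comes to -59.1 kcal/mol between the separate, relaxed molecules of the two sides, in electronic energy at B3LYP-D3(BJ)/6-31G(d)//B3LYP-D3(BJ)/def2-SVP in the gas phase. The third level brings a reaction energy that comes to -60.5 kcal/mol between the separate, relaxed molecules of the two sides, in electronic energy at PBE0-D3(BJ)/def2-TZVP//B3LYP-D3(BJ)/def2-SVP in the gas phase.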